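The first thought on seeing the structures would be a concerted cycloreversion, the reverse of a dipolar cycloaddition. The reactant `CCOC(=O)c1ccc(-[c:3]2[n:1][s:8][c:9](=O)[o:5]2)cc1` is a five-membered heterocycle with a carbonyl group in the ring and an aryl substituent that bears an ethyl ester in the para position. The ring atoms run C3, N1, S8, C9, O5. Two ring bonds break, C3-O5 and S8-C9. C3 ends in a triple bond to N1, and N1 carries S8 in the product `CCOC(=O)c1ccc(C#[N+][S-])cc1`, a nitrile sulfide dipole. C9 leaves with O5 and its carbonyl oxygen as carbon dioxide.

The forecaster reasoned that the dipole would be a high-energy, reactive species and carbon dioxide a very stable one. On that balance the transition state should be central in character. The ester on the aryl ring was thought to conjugate with the developing carbon-nitrogen triple bond and to lower the barrier slightly. The forecaster judged that effect small in the mistaken belief that the aryl ring on C3 would not be attached to a breaking bond, although C3 is itself one end of the breaking C3-O5 bond. It reasoned that the strength of the two ring bonds and the driving force of forming carbon dioxide would matter most. The forecaster argued that thermal fragmentations of this ring type would need sustained heating, and it inferred the height of the barrier from that. The forecaster judged S8-C9 to be the weaker and longer bond in the reactant. It thought that sulfur would accommodate partial negative charge well, so S8-C9 should be stretched further at the transition state. The forecaster assumed that C3-O5 would start out shorter with partial double-bond character through the conjugation of the ring, and that it would lag.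

The geometry of the ring comes first. The carbon-oxygen bond enters the path in the calculation as C3-O5 at 1.37 Å at the reactant end of the path. The saddle point then has C3-O5 at 2.04 Å at the transition state. The forecast of 1.95 Å for C3-O5 came out 0.09 Å too short, which counts as a hit. The other breaking ring bond begins as S8-C9 at 1.79 Å at the reactant end of the path. The same saddle point shows S8-C9 at 2.22 Å at the transition state. For this distance, the forecast of 2.30 Å for S8-C9 came out 0.08 Å too long, which counts as a hit.

How much of each bond remains is a matter of bond orders, and here bond orders are Wiberg bond orders in the IAO basis and charges are IAO charges, at B3LYP-D3(BJ)/def2-SVP. The optimised saddle structure has C3-O5 with a bond order of 0.28 at the transition state and S8-C9 with a bond order of 0.51. Beside them stand C3-N1 with a bond order of 2.21 and C9-O5 with a bond order of 1.55. Two atoms of the carbon dioxide unit are C9 and O5. The charge analysis starts from C9 with a charge of 0.37 e at the reactant end of the path and O5 with a charge of -0.29 e. The same two atoms then appear as C9 with a charge of 0.52 e at the transition state and O5 with a charge of -0.43 e.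

Progress along each breaking bond can be stated directly: C3-O5 has covered 73% of the way to its product bond order, and S8-C9 has covered 51% of the way to its product bond order. Across the pair, on average the two breaking bonds stand at 62% of their change in bond order. C3-O5 is further along than S8-C9 at the transition state. The guess that S8-C9 would lead and C3-O5 would lag does not hold. As to the look of the saddle point, the blind forecast that the transition state would be central does not hold: this is a late transition state.

The remaining question concerns energy. Energies are given in electronic energy at ωB97M-V/def2-TZVP//B3LYP-D3(BJ)/def2-SVP in the gas phase, unless something else is named, and a barrier is counted from the minimum at the reactant end of the path. The balance of the step is a 17.6 kcal/mol reaction energy in electronic energy between the minima at the two ends of the path at ωB97M-V/def2-TZVP//B3LYP-D3(BJ)/def2-SVP in the gas phase. For the height of the path the calculation arrives at a barrier in electronic energy above the minimum at the reactant end of the path at ωB97M-V/def2-TZVP//B3LYP-D3(BJ)/def2-SVP in the gas phase that comes to 42.2 kcal/mol. The blind forecast of 33.0 kcal/mol for the barrier in electronic energy above the minimum at the reactant end of the path at ωB97M-V/def2-TZVP//B3LYP-D3(BJ)/def2-SVP in the gas phase came out 9.2 kcal/mol too low.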